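A: Read the groups off `CN(C)C(=O)[C:7]1=[C:2](Cl)[CH2:6][N:3]=[N:8][CH2:9]1` first. The dimethylamide group sits on C7 and the chlorine sits on C2. Those two carbons are joined by the ring's carbon-carbon double bond. Beside C7 stands the methylene carbon C9, and beside C2 stands the methylene carbon C6. C9 is bonded to N8, C6 is bonded to N3, and N3 and N8 share a double bond.

B: So neither substituent sits on a carbon that is bonded to nitrogen?

A: Correct. The ring as drawn has six members, and both groups stand on its two alkene carbons.

B: What does the drawn reaction do with that ring?

A: Here it is in full: `CN(C)C(=O)[C:7]1=[C:2](Cl)[CH2:6][N:3]=[N:8][CH2:9]1>>CN(C)C(=O)[C:7]([C:2](Cl)=[CH2:6])=[CH2:9].[N:3]#[N:8]`. The right side holds the diene `[CH2:6]=[C:2](Cl)[C:7](=[CH2:9])C(=O)N(C)C` and `[N:3]#[N:8]`. Two bonds break, C6-N3 and C9-N8. C6-C2 rises to a double bond, and so does C7-C9, while C2-C7 drops to a single bond. N8-N3 rises to a triple bond.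

A: The step drawn here, read from left to right, is a retro-Diels-Alder loss of dinitrogen from a 3,6-dihydropyridazine to a diene.

B: From the structures alone, what would one look for in the energy and in the position of the saddle point?

A: The forecaster reasoned that the release of a very stable triple-bonded diatomic and a conjugated diene should make the step strongly downhill. It concluded that the transition state should come early.

B: And the two bonds to nitrogen, would they differ?

A: The forecaster argued that the dimethylamide group should ease the loosening of C9-N8 by delocalizing any incipient radical or charge, but this premise is mistaken: the group sits on C7, the middle carbon of the allyl unit that would form, so a radical or charge at C9 would spread to C2 and not into the amide. The chlorine on C2 was thought to be a weaker stabilizer at C6. The forecaster expected C9-N8 to change before C6-N3.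

B: Would anything sit between the two ends of the path?

A: The forecaster pictured a single concerted event with no intermediate, and it expected the path to run in one stage.

B: And the height of the barrier?

A: The forecaster judged the barrier by what two carbon-nitrogen single bonds should cost to break in a pericyclic event, and, on its earlier mistaken premise, it thought the amide conjugation should trim that cost.

B: Now the calculation. What do we follow along the path?

A: Follow the pair C6-N3 and C9-N8. By bond order is meant the Wiberg bond order in the IAO basis. Barriers are counted from the minimum at the reactant end of the path; unless something else is named they are given in electronic energy, in the gas phase, at B3LYP-D3(BJ)/def2-SVP.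

B: Where do those two bonds stand on the way up?

A: On the climb, 26% into the stretch of the path in which the bonds change, the electronic energy at B3LYP-D3(BJ)/def2-SVP in the gas phase stands at 11.0 kcal/mol above the minimum at the reactant end of the path; C6-N3 is 1.81 Å long (bond order 0.63), C9-N8 is 1.79 Å long (0.65).

B: Where is the top, and how high is it?

A: The transition state comes at 30% of the stretch of the path in which the bonds change. The calculation gives a barrier in electronic energy above the minimum at the reactant end of the path at B3LYP-D3(BJ)/def2-SVP in the gas phase that comes to 11.3 kcal/mol. Beside it stands a barrier in electronic energy above the minimum at the reactant end of the path at ωB97M-V/def2-TZVP//B3LYP-D3(BJ)/def2-SVP in the gas phase that comes to 14.0 kcal/mol.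

B: How does that height compare with the forecast?

A: The blind forecast of 32.0 kcal/mol for the barrier in electronic energy above the minimum at the reactant end of the path at B3LYP-D3(BJ)/def2-SVP in the gas phase came out 20.7 kcal/mol too high.

B: And what of the saddle point's place on the path?

A: As for its position, the blind forecast that the transition state would be early does not hold: judged by how far the bond changes have come, the transition state is central.

B: Do the two bonds to nitrogen move as a pair?

A: C6-N3 is half changed at 36% of the stretch of the path in which the bonds change, and C9-N8 is half changed at 36% of that stretch. On the sequence, the blind forecast that C9-N8 would change before C6-N3 along the path does not hold: along the path C6-N3 and C9-N8 change together.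

B: How many stages does the whole path have?

A: The forecast that the path would run in one stage holds: the path runs in one stage.

B: What do the same two bonds look like on the far side of the saddle point?

A: 77% into the stretch of the path in which the bonds change, the electronic energy at B3LYP-D3(BJ)/def2-SVP in the gas phase stands at 11.2 kcal/mol below the minimum at the reactant end of the path; C6-N3 is 2.33 Å long (bond order 0.10), C9-N8 is 2.32 Å long (0.11). At 77% of that stretch the path is not yet at its end: the energy there lies 18.9 kcal/mol above the minimum at the product end of the path. The step comes with a -30.1 kcal/mol reaction energy in electronic energy between the minima at the two ends of the path at B3LYP-D3(BJ)/def2-SVP in the gas phase. This step's reaction energy is better taken from ωB97M-V/def2-TZVP, which on the same geometries gives -35.1 kcal/mol.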